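What happens to the atoms in this step, and how high is its barrier?

Let us read the groups on the reacting atoms from the reaction as drawn: `O=C(C[N+:3]([B-:9](F)(F)[CH2:8][CH:7]=[CH2:6])=[CH2:4])C(F)(F)F>>O=C(C[N:3]([B:9](F)F)[CH2:4][CH2:6][CH:7]=[CH2:8])C(F)(F)F`. The step drawn here, read from left to right, is a transfer of the allyl group from boron to the imine carbon within the adduct of an allylborane with an imine, over a ring of six, giving an aminoborane.

In the reactant, boron B9 carries a formal negative charge and four substituents: two fluorines, the allyl methylene C8 and the nitrogen N3. N3 carries a formal positive charge. It is bonded to B9, doubly bonded to C4, and singly bonded to a methylene group attached to a ketone carbonyl, which in turn carries a trifluoromethyl group. C4 is a methylene end with two hydrogens and no other substituent. The allyl chain runs from C8 through C7, which bears one hydrogen, to C6, a methylene end joined to C7 by the double bond.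

Now the changes. The new bond C6-C4 forms, and C8-B9 breaks. C6-C7 drops to a single bond, and C7-C8 rises to a double bond. N3-C4 drops to a single bond. At the saddle point the reacting atoms N3, C4, C6, C7, C8 and B9 form a ring of six atoms, and its shape is a boat. The product carries on N3 a chain of four carbons, C4, C6, C7 and C8, with C8 as its new methylene end; B9 bears its two fluorines and N3, and both formal charges are gone.

Harmonic frequencies, geometries and energies all come from B3LYP-D3(BJ)/def2-SVP; an ideal gas, 1 atm, 298.15 K; both barriers are heights above the reactant at its lowest located minimum; throughout this class one molecule passes through the saddle point. Zero-point energy, thermal enthalpy and entropy all change on the way up; the first two changes, and minus the temperature times the third, make the electronic barrier a free energy of activation. This step's barrier is 9.6 kcal/mol in electronic energy and 11.2 kcal/mol in free energy: a correction of +1.6 kcal/mol. The class is counted over 192 steps: their median correction is +1.6 kcal/mol, and four in five of them fall between +1.0 kcal/mol and +2.4 kcal/mol; the step told here lies inside that range. Once 1.6 kcal/mol was added, the electronic barrier came within the margin, 0.8 kcal/mol, of the barrier in free energy in at least four of five counted steps; estimate a further step likewise. 9.6 kcal/mol plus 1.6 kcal/mol makes 11.2 kcal/mol; computed: 11.2 kcal/mol; the gap, 0.0 kcal/mol, lies inside the margin.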